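A: Look at the groups on the reactant in `CO[C:5]1=[C:6](C)[C@@H:8]2[C:1](=O)[O:2][C@H:9]1[CH:10]=[CH:3]2>>O=[C:1]=[O:2].CO[c:5]1[cH:9][cH:10][cH:3][cH:8][c:6]1C`. C5 carries a methoxy group and C6 a methyl group. C5-C6 and C3-C10 are drawn double. C8 is bonded to the carbonyl carbon C1, and C9 is bonded to the ester oxygen O2, so C1 and O2 form a bridge between C8 and C9.

B: And what has to go?

A: As drawn, C8-C1 breaks and C9-O2 breaks. C1 leaves with O2 and its carbonyl oxygen as `O=C=O`, and the ring stays behind as `COc1ccccc1C`. As drawn, from left to right, this step is a retro-Diels-Alder loss of carbon dioxide from the bicyclic adduct of a 2-pyrone and an alkyne.

B: What would one expect from the structures alone?

A: The forecaster reasoned that the new aromatic ring would make the step strongly downhill, and it concluded that the transition state should therefore be early. It expected one stage through a single transition state, with no intermediate.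

B: Which of the two bonds should give way first?

A: The forecaster thought C9-O2 the weaker of the two, and it reasoned that the methoxy group on C5 could stabilize positive character at C9, a premise that is probably mistaken, since resonance would spread that charge to C6 and C3, not to C5. C8-C1 was thought to gain less from such polarization. It expected C9-O2 to lengthen first, with C8-C1 following in the same event.

B: And the height of the climb?

A: The forecaster argued that two bonds would have to loosen at once against a rigid cage, and it reasoned that forming the aromatic ring would lower the barrier.

B: What are the terms of the calculation?

A: The level is B3LYP-D3(BJ)/def2-SVP in the gas phase and the energies are given in electronic energy, unless something else is named; a barrier is counted from the minimum at the reactant end of the path. The bond orders are of Wiberg's kind, in the IAO basis and the charges are IAO charges. For C8-C1 and C9-O2, at 5% of the stretch of the path in which the bonds change the electronic energy at B3LYP-D3(BJ)/def2-SVP in the gas phase is 5.8 kcal/mol above the minimum at the reactant end of the path, with C8-C1 at 1.57 Å (bond order 0.87), C9-O2 at 1.62 Å (0.79).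

B: Where does the transition state lie?

A: The transition state lies at 32% of the stretch of the path in which the bonds change. The blind forecast that the transition state would be early holds: the two breaking bonds have made 36% of their change in bond order at the transition state, on average: by that measure (under 40% early, over 60% late) it is early; where it lies on the way, in per cent of the stretch, is another measure.

B: How high is it?

A: The climb comes out as a barrier in electronic energy above the minimum at the reactant end of the path at ωB97M-V/def2-TZVP//B3LYP-D3(BJ)/def2-SVP in the gas phase that comes to 19.0 kcal/mol. The path itself has a barrier in electronic energy above the minimum at the reactant end of the path at B3LYP-D3(BJ)/def2-SVP in the gas phase that comes to 14.1 kcal/mol. The blind forecast of 26.0 kcal/mol for the barrier in electronic energy above the minimum at the reactant end of the path at B3LYP-D3(BJ)/def2-SVP in the gas phase lies 11.9 kcal/mol over the calculated value.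

B: Do the two bonds change together or one after the other?

A: C9-O2 reaches half of its change at 33% of the stretch of the path in which the bonds change, and C8-C1 reaches half of its change at 51% of that stretch. Concerning the sequence, the blind forecast that C9-O2 would change before C8-C1 along the path holds: along the path C8-C1 lags behind C9-O2.

B: What do C9-O2 and C8-C1 look like further along?

A: For those two bonds, at 76% of the stretch of the path in which the bonds change the electronic energy at B3LYP-D3(BJ)/def2-SVP in the gas phase is 11.7 kcal/mol below the minimum at the reactant end of the path, with C8-C1 at 2.13 Å (bond order 0.20), C9-O2 at 2.26 Å (0.05). At 76% of that stretch the path is not yet at its end: the energy there lies 44.3 kcal/mol above the minimum at the product end of the path. The step comes with a -56.0 kcal/mol reaction energy in electronic energy between the minima at the two ends of the path at B3LYP-D3(BJ)/def2-SVP in the gas phase.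

B: How many stages does the path have?

A: The blind forecast that the path would run in one stage holds: the path runs in one stage.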